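We have two bonds to make in `Fc1ccc([N:6]=[N+:8]=[N-:5])cc1.c1ccc([N:1]=[C:4]=[S:2])cc1>>Fc1ccc(-[n:6]2[n:8][n:5][n:1](-c3ccccc3)[c:4]2=[S:2])cc1`, N6-C4 and N5-N1. No bond has to break. Let us read the partners off the board. In `[N-:5]=[N+:8]=[N:6]c1ccc(F)cc1` the azide group runs N6, N8, N5, and in `[S:2]=[C:4]=[N:1]c1ccccc1` the isothiocyanate group runs N1, C4, S2. The product is a five-membered ring. S2 stands outside that ring, on C4. In the drawn product, C4-N1 drops to a single bond, and N6-N8 drops to a single bond as well.

As drawn, from left to right, this step is a 1,3-dipolar cycloaddition of an organic azide to an isothiocyanate. This way round at the carbon-nitrogen double bond is one of several ways in which these two partners could add: at either double bond of the isothiocyanate group, and either way round at each; calculation alone does not settle which way such partners take in an experiment.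

Now, this path has one saddle point, and we can quote its height in several ways. Which kind of energy do we take? From which zero do we count? Where does the step end?

To fix our terms, the level here is ωB97M-V/def2-TZVP//B3LYP-D3(BJ)/def2-SVP in the gas phase and the kind of energy electronic energy, save where another is named; a barrier is measured from the separated molecules. Our reference is a 26.8 kcal/mol barrier above the separated molecules, in electronic energy at ωB97M-V/def2-TZVP//B3LYP-D3(BJ)/def2-SVP in the gas phase.

Let us walk along the kinds of energy. Zero-point energy is the next term, and with it we have a 27.2 kcal/mol barrier above the separated molecules, in electronic energy with zero-point energy at ωB97M-V/def2-TZVP//B3LYP-D3(BJ)/def2-SVP in the gas phase.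

The enthalpy of activation is the heat content of the saddle point minus that of the starting molecules, at constant pressure. For our two molecules we write a 27.0 kcal/mol barrier above the separated molecules, in enthalpy at ωB97M-V/def2-TZVP//B3LYP-D3(BJ)/def2-SVP in the gas phase.

Free energy comes next, and the calculation gives a 40.2 kcal/mol barrier above the separated molecules, in free energy (harmonic, 1 atm) at ωB97M-V/def2-TZVP//B3LYP-D3(BJ)/def2-SVP in the gas phase. Then we turn to the low modes, where we find a 41.4 kcal/mol barrier above the separated molecules, in free energy (low modes after Grimme, 1 atm) at ωB97M-V/def2-TZVP//B3LYP-D3(BJ)/def2-SVP in the gas phase.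

The standard state is the last thing on our list. With the harmonic treatment we reach a 38.3 kcal/mol barrier above the separated molecules, in free energy (harmonic, 1 M) at ωB97M-V/def2-TZVP//B3LYP-D3(BJ)/def2-SVP in the gas phase. With the low modes treated after Grimme we reach a 39.5 kcal/mol barrier above the separated molecules, in free energy (low modes after Grimme, 1 M) at ωB97M-V/def2-TZVP//B3LYP-D3(BJ)/def2-SVP in the gas phase.

So far, each count has begun at the separated molecules. Where else can a count begin? The two partners also form a complex at the reactant end of the path, and we can put the zero there. Counted from the complex of the two partners the barrier in electronic energy at B3LYP-D3(BJ)/def2-SVP in the gas phase is 9.3 kcal/mol higher than counted from the separated molecules. One caution: in a basis of this size each partner borrows the other's basis functions once the two are close, which lowers the complex and the transition state by a few kcal/mol against the separated molecules (basis-set superposition).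

Let us now take the complex as our zero. Electronic energy gives a 33.9 kcal/mol barrier above the complex of the two partners, in electronic energy at ωB97M-V/def2-TZVP//B3LYP-D3(BJ)/def2-SVP in the gas phase. In free energy we write a 36.5 kcal/mol barrier above the complex of the two partners, in free energy (harmonic, 1 M) at ωB97M-V/def2-TZVP//B3LYP-D3(BJ)/def2-SVP in the gas phase.

Where does the step lead? We write a reaction energy between the minima at the two ends of the path, in electronic energy at B3LYP-D3(BJ)/def2-SVP in the gas phase that comes to -13.8 kcal/mol. We add a reaction energy between the minima at the two ends of the path, in electronic energy at ωB97M-V/def2-TZVP//B3LYP-D3(BJ)/def2-SVP in the gas phase that comes to -20.2 kcal/mol.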